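Start with the groups on the reacting atoms. On the left stand the three-atom chain `[CH:4]#[N+:9][NH-:7]` and the alkene `CN(C)C(=O)[CH:6]=[CH2:8]`; on the right stands the single product `CN(C)C(=O)[C@@H:6]1[CH:4]=[N:9][NH:7][CH2:8]1`. The step drawn here, read from left to right, is a 1,3-dipolar cycloaddition of a nitrile imine to an alkene. In the chain, C4 carries one hydrogen and is tied by a triple bond to N9. N9 bears the formal plus charge, and its neighbour N7 bears the formal minus charge and one hydrogen. Hydrogen is the only substituent at either end of this chain. In the alkene, C6 holds one hydrogen and the dimethylamide group, attached through its carbonyl carbon, while C8 is a bare methylene end. Two bonds form: C4-C6 joins the carbon end of the chain to the amide-bearing alkene carbon, and N7-C8 joins the nitrogen end of the chain to the methylene end. C6-C8 drops to a single bond. C4-N9 is drawn triple on the left and double on the right. No link between two atoms is gone from the drawing. The product is a ring of five atoms, C4, N9, N7, C8 and C6, with no formal charge on any atom, and the dimethylamide group stands on the ring at C6, which is drawn as a stereocentre. Each reaction energy is taken between the separate, relaxed molecules of the two sides; all energies are electronic energies in the gas phase; only the level of the energy changes: the geometries are those of B3LYP-D3(BJ)/def2-SVP. For this step the calculation gives a reaction energy of -62.9 kcal/mol at B3LYP-D3(BJ)/def2-SVP and of -56.8 kcal/mol at B3LYP-D3(BJ)/def2-TZVP; the shift is +6.1 kcal/mol. In this class, with 323 steps counted, the shift has its median at +6.8 kcal/mol; +5.8 kcal/mol to +9.1 kcal/mol holds eight of ten; this step is among those counted and lies inside that span. On a further step of the class, add 6.8 kcal/mol to its reaction energy at B3LYP-D3(BJ)/def2-SVP to estimate the one at B3LYP-D3(BJ)/def2-TZVP; the margin is 2.3 kcal/mol, that span's farthest reach from its median; the margin tells how well the one level can stand in for the other in this class, not how accurate either is. This step by the rule: -62.9 kcal/mol plus 6.8 kcal/mol comes to -56.1 kcal/mol; the value computed at B3LYP-D3(BJ)/def2-TZVP is -56.8 kcal/mol; 0.7 kcal/mol apart, inside the margin. B3LYP-D3(BJ)/def2-TZVP puts this step's reaction energy too high: on the same geometries ωB97M-V/def2-TZVP gives -67.7 kcal/mol.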